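In `C=[CH:5]/[C:6](=[C:1](/N)C(N)=O)[NH2:2]>>C=[CH:5][C:1](N)(C(N)=O)[C-:6]=[NH2+:2]`, C1-C5 forms and C6-C5 breaks. In this step, as in every member of its class, a carbon-carbon bond forms, a carbon-carbon bond breaks, a carbon-nitrogen single bond becomes a double bond and a carbon-carbon double bond becomes a single bond; the members are steps that start from one molecule, all from a public data set and recomputed here. Of a structure only the changing bonds, and which of them have an atom in common, decide on membership; 10 non-hydrogen atoms is the largest member's size. The reactant is an open-chain molecule built around the carbon-carbon double bond between C1 and C6. C6 carries the amino group of N2 and a vinyl group, which is attached through its inner carbon C5 and ends in a methylene end. C1 carries a second amino group and a carboxamide group, the latter bonded through its carbonyl carbon. As drawn, the vinyl group stands trans to the amino group on C1 across the double bond. C5 is then bonded to C1 in place of C6. C6-N2 rises to a double bond, and C1-C6 drops to a single bond. At the saddle point, C1, C5 and C6 form a three-membered ring, and N2 lies outside it. In the open-chain product, C1 bears four non-hydrogen substituents: the vinyl group, the amino group, the carboxamide group and C6. C6 now bears only C1 and N2 and has a formal negative charge, while N2 has a formal positive charge. The two barriers told here count from the minimum at the reactant end of the path; in this class one molecule passes through the saddle point; all at B3LYP-D3(BJ)/def2-SVP in the gas phase, the geometries and harmonic frequencies too. Vibrations keep half a quantum each even at absolute zero: the zero-point energy; its change on the way to the saddle point goes into the barrier. -2.3 kcal/mol: that is the correction of this step, whose barrier is 62.7 kcal/mol in electronic energy and 60.4 kcal/mol with zero-point energy. Over 110 counted steps of the class: a median correction of -2.0 kcal/mol, -2.6 kcal/mol to -1.6 kcal/mol for four in five; this step's correction lies inside that range. On a further step of the class take 2.0 kcal/mol off the electronic barrier and keep a margin of 0.6 kcal/mol: that held in at least four of five counted steps. Here: 62.7 kcal/mol less 2.0 kcal/mol leaves 60.7 kcal/mol, against 60.4 kcal/mol computed: 0.3 kcal/mol apart, inside the margin.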